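Two reactions stand side by side: `C[C:5]1(C)[CH:9]=[CH:2][CH:1]=[CH:7][S:3]1>>C[C:5](C)=[CH:9]/[CH:2]=[CH:1]\[CH:7]=[S:3]` and `C[C:5]1(C)[S:3][CH:7]=[CH:1][CH:2]=[C:9]1Cl>>C[C:5](C)=[C:9](Cl)/[CH:2]=[CH:1]\[CH:7]=[S:3]`.

The two reactions drawn here belong to one class: read from left to right, each is a six-electron ring opening of a 2H-thiopyran, in which the bond from sulfur to the saturated ring carbon breaks, to an open-chain thiocarbonyl compound with a cis middle double bond.

One atom separates the two drawings: the hydrogen member has a hydrogen on C9, and the chloro member has a chlorine there. Each starting molecule is a six-membered ring of five carbons and one sulfur. The saturated ring carbon, C5, bears two methyl groups and is bonded to S3. In both reactions S3-C5 breaks and the ring opens. S3-C7 rises to a double bond, C5-C9 rises to a double bond, and C2-C1 rises to a double bond. C9-C2 drops to a single bond, and C1-C7 drops to a single bond. The changed group sits on C9, next to C5, one of the two atoms of the breaking bond. Each product is an open chain, with S3 doubly bonded to C7 at one end and the two methyl groups on C5 at the other. The chlorine of the chloro member stays on C9.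

Two barriers that lie 1.0 kcal/mol or less apart count as too close to call; both kinds of energy rest on the geometries computed at B3LYP-D3(BJ)/def2-SVP, and the harmonic frequencies are computed there too; all barriers here come from one level, B3LYP-D3(BJ)/def2-SVP, in the gas phase; for either member a barrier is the height above the reactant at its lowest located minimum; a free energy here means 298.15 K and an ideal gas at 1 atm for every molecule.

In electronic energy one finds a barrier of 22.6 kcal/mol for the hydrogen member and of 24.3 kcal/mol for the chloro member, a gap of 1.7 kcal/mol with the hydrogen member as the lower.

In free energy, the hydrogen member has a barrier of 21.0 kcal/mol and the chloro member one of 22.6 kcal/mol, a gap of 1.6 kcal/mol with the hydrogen member as the lower.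

The hydrogen member's barrier moves by -1.6 kcal/mol from electronic energy to free energy, the chloro member's by -1.7 kcal/mol; the chloro member's barrier less the hydrogen member's makes a gap of +1.7 kcal/mol before the change and of +1.6 kcal/mol after, a move of 0.1 kcal/mol.

Taking the counted pairs of the class together, 263 pairs of 242 reactions, the sizes of the moves have these medians: 1.6 kcal/mol for a barrier, 0.2 kcal/mol for a gap; for eight of ten gaps the move is 0.7 kcal/mol or less; counted over the 160 pairs whose gap is called in electronic energy: the same order in free energy in 150, the other order in none, too close to call in 10; this pair is one of those counted.

Turning to a further pair of the class, what the gap is in electronic energy serves as the estimate in free energy, and 0.7 kcal/mol is what eight of ten keep within; a barrier by itself moves by 1.6 kcal/mol in the median, at least twice as far as a gap (0.2 kcal/mol); how true the harmonic treatment is lies outside these numbers.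

Worked on this pair: a move of 0.1 kcal/mol, within the 0.7 kcal/mol that eight of ten keep; the pair's order holds: the hydrogen member has the lower barrier in electronic energy and in free energy.

How often such an estimate holds was counted on some computed cases of the class; for further cases it may hold less often.

Outside that comparison, on the same geometries, the more reliable ωB97M-V/def2-TZVP gives electronic barriers of 30.9 kcal/mol for the hydrogen member and 32.4 kcal/mol for the chloro member.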